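At the reactant end of the path stand the sulfide `CSCC(C)=O` and the bromide `C/C=C/CBr`, each with all its bonds as drawn on the left of this reaction: `CC(=O)C[S:6]C.C/C=C/[CH2:8][Br:3]>>C/C=C/[CH2:8][S@+:6](C)CC(C)=O.[Br-:3]`. The step drawn here, read from left to right, is a bimolecular alkylation of a sulfide by an alkyl halide to a sulfonium salt. In the sulfide, S6 carries a methyl group and a methylene group, and that methylene group is joined to the carbonyl carbon of a ketone group. In the bromide, C8 is a methylene carbon bonded to Br3 and to one carbon of a double bond, whose other carbon bears a methyl group. Both molecules are neutral, and S6 and C8 are unbonded on this side of the arrow. On the other side stand a cation and an anion: S6 has three carbon neighbours and a formal positive charge, and Br3 is a bromide ion. Two bonds are concerned: S6-C8 forms, and C8-Br3 breaks. The methyl group on S6, the ketone group and the double bond are drawn alike on both sides. Two matters are open: where the transition state stands, and in what sequence the two bonds change.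

The level is B3LYP-D3(BJ)/ma-def2-SVP (with p functions on hydrogen) in a conductor-like polarizable continuum model of acetonitrile and the energies are given in electronic energy, unless something else is named; a barrier is counted from the complex of the two partners; the geometries were optimised in that medium too. The charges are IAO charges and the bond orders are of Wiberg's kind, in the IAO basis. For S6-C8 and C8-Br3, the calculation finds that 25% into the stretch of the path in which the bonds change, the electronic energy at B3LYP-D3(BJ)/ma-def2-SVP (with p functions on hydrogen) in a conductor-like polarizable continuum model of acetonitrile stands at 6.6 kcal/mol above the complex of the two partners; S6-C8 is 2.99 Å long (bond order 0.08), C8-Br3 is 2.43 Å long (0.58). Where does the transition state lie? The transition state lies at 52% of the stretch of the path in which the bonds change. Judged by how far the bond changes have come at the transition state, 49% on average (under 40% early, over 60% late), the transition state is central; the per cent of the stretch says where it lies on the way, which is another measure. Which of the two bonds has come further there? At the transition state, S6-C8 is less advanced than C8-Br3. How high does the energy stand there? The computed path has a barrier in electronic energy above the complex of the two partners at B3LYP-D3(BJ)/ma-def2-SVP (with p functions on hydrogen) in a conductor-like polarizable continuum model of acetonitrile that comes to 8.7 kcal/mol. Beside it stands a barrier in electronic energy above the complex of the two partners at ωB97M-V/def2-TZVP//B3LYP-D3(BJ)/ma-def2-SVP (with p functions on hydrogen) in a conductor-like polarizable continuum model of acetonitrile that comes to 16.9 kcal/mol.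

Do the two bonds change together or one after the other? Along the path C8-Br3 changes before S6-C8. At what place on the stretch does each bond pass the middle of its change? C8-Br3 reaches half of its change at 36% of the stretch of the path in which the bonds change, and S6-C8 reaches half of its change at 69% of that stretch. Along the path the bonds change in one stage. Then S6-C8 and C8-Br3 are taken up again, and on the computed path 76% into the stretch of the path in which the bonds change, the electronic energy at B3LYP-D3(BJ)/ma-def2-SVP (with p functions on hydrogen) in a conductor-like polarizable continuum model of acetonitrile stands at 6.6 kcal/mol above the complex of the two partners; S6-C8 is 2.33 Å long (bond order 0.54), C8-Br3 is 3.04 Å long (0.10). At 76% of that stretch the path is not yet at its end: the energy there lies 12.9 kcal/mol above the minimum at the product end of the path. The computed step has a -6.3 kcal/mol reaction energy in electronic energy between the minima at the two ends of the path at B3LYP-D3(BJ)/ma-def2-SVP (with p functions on hydrogen) in a conductor-like polarizable continuum model of acetonitrile.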